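The bonds to reckon with are those between the labelled atoms of `Cl[c:9]1nc[cH:5][n:6][n:2]1.CCC(=O)C(C)(C)[C:3]#[CH:8]>>CCC(=O)C(C)(C)[c:3]1[cH:5]cn[c:9](Cl)[cH:8]1.[N:6]#[N:2]`: C9-C8 and C5-C3 form, C9-N2 and N6-C5 break. Now read the drawing. The left ring has six atoms, three of them nitrogen, with chlorine on C9, and N2 and N6 are neighbours. The alkyne has C8 at its terminal end, while C3 carries the quaternary carbon next to the ketone. C9 meets C8, C5 meets C3, and N2 and N6 leave as dinitrogen. The new ring has six atoms, one of them nitrogen, and the chlorine stays on C9.

What has to be known before any height means anything? Do the new bonds and the loss of dinitrogen belong to one kinetic step, and does a bicyclic adduct stand on the way as a minimum? The saddle point and the minima on both sides were optimised at B3LYP-D3(BJ)/def2-SVP in the gas phase. As drawn, from left to right, this step is a Diels-Alder reaction of a triazine or pyridazine with an alkyne in which dinitrogen leaves in the same kinetic step. From the saddle point the path followed at this level leads down to the aromatic ring and dinitrogen and passes the bicyclic adduct's geometry without stopping at a minimum.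

How high is the saddle point, and how much of that number belongs to the level? Unless something else is named, an energy here is an electronic energy at B3LYP-D3(BJ)/def2-SVP in the gas phase and a barrier is counted from the separated molecules. The optimised structures give a barrier that comes to 17.3 kcal/mol above the separated molecules, in electronic energy at B3LYP-D3(BJ)/def2-SVP in the gas phase. Every other level here is a single point on those same structures. A first single point brings a barrier that comes to 28.1 kcal/mol above the separated molecules, in electronic energy at B3LYP/6-31G(d)//B3LYP-D3(BJ)/def2-SVP in the gas phase. A second brings a barrier that comes to 20.8 kcal/mol above the separated molecules, in electronic energy at ωB97X-D/def2-SVP//B3LYP-D3(BJ)/def2-SVP in the gas phase. The third changes the basis set alone and brings a barrier that comes to 22.4 kcal/mol above the separated molecules, in electronic energy at ωB97X-D/6-311+G(d,p)//B3LYP-D3(BJ)/def2-SVP in the gas phase.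

And the two ends of the path, what lies between them? The step carries a -101.8 kcal/mol reaction energy between the separate, relaxed molecules of the two sides, in electronic energy at B3LYP-D3(BJ)/def2-SVP in the gas phase. The first single point brings a -96.7 kcal/mol reaction energy between the separate, relaxed molecules of the two sides, in electronic energy at B3LYP/6-31G(d)//B3LYP-D3(BJ)/def2-SVP in the gas phase. The second brings a -104.3 kcal/mol reaction energy between the separate, relaxed molecules of the two sides, in electronic energy at ωB97X-D/def2-SVP//B3LYP-D3(BJ)/def2-SVP in the gas phase. The third brings a -103.6 kcal/mol reaction energy between the separate, relaxed molecules of the two sides, in electronic energy at ωB97X-D/6-311+G(d,p)//B3LYP-D3(BJ)/def2-SVP in the gas phase.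

Back to the saddle point: which way does each single point stand from the geometry's own level, and by how much? In electronic energy in the gas phase, the change from B3LYP-D3(BJ)/def2-SVP to B3LYP/6-31G(d)//B3LYP-D3(BJ)/def2-SVP raises the barrier, counted from the separated molecules, by 10.8 kcal/mol. For the second single point, in electronic energy in the gas phase, the change from B3LYP-D3(BJ)/def2-SVP to ωB97X-D/def2-SVP//B3LYP-D3(BJ)/def2-SVP raises the barrier, counted from the separated molecules, by 3.5 kcal/mol. For the third, in electronic energy in the gas phase, the change from B3LYP-D3(BJ)/def2-SVP to ωB97X-D/6-311+G(d,p)//B3LYP-D3(BJ)/def2-SVP raises the barrier, counted from the separated molecules, by 5.1 kcal/mol.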